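In `Fc1ccc([SiH2:5][CH2:1][C:4]#[N:6])cc1>>Fc1ccc([SiH2:5][N:6]=[C:4]=[CH2:1])cc1`, Si5-N6 forms and Si5-C1 breaks. The silicon atom Si5 leaves C1 and takes up N6 at the other end of the cyano group. C1-C4 rises to a double bond in the same step, and C4-N6, a triple bond as drawn in the reactant, is a double bond as drawn in the product.

A second reaction repeats this step with one change. The 4-fluorophenyl group of `[N:6]#[C:4][CH2:1][SiH2:5]c1ccc(F)cc1` gives way to the 2-methoxyphenyl group of `COc1ccccc1[SiH2:5][CH2:1][C:4]#[N:6]`. The changed group stands directly on Si5, the atom at which one bond forms and another breaks. In the 2-methoxyphenyl group, the methoxy group occupies the ring position next to the carbon bonded to Si5; in the 4-fluorophenyl group, the fluorine occupies the position across the ring from that carbon. How high is the barrier in each member? How far has each bond at Si5 come at the transition state? What charge does Si5 carry there, and where does the step end?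

For the energies, the level is ωB97M-V/def2-TZVP//B3LYP-D3(BJ)/def2-SVP in the gas phase and the energies are given in electronic energy, unless something else is named; a barrier is counted from the reactant at its lowest located minimum. Going from the 2-methoxyphenyl member to the 4-fluorophenyl member lowers the barrier in electronic energy above the reactant at its lowest located minimum at ωB97M-V/def2-TZVP//B3LYP-D3(BJ)/def2-SVP in the gas phase by 4.7 kcal/mol, from 56.0 kcal/mol to 51.3 kcal/mol.

Now the transition states, member by member. The bond to ask about is Si5-C1, which has to break, and then Si5-N6, which has to form. The charges are IAO charges and the bond orders are of Wiberg's kind, in the IAO basis, at B3LYP-D3(BJ)/def2-SVP. In the calculation, Si5-C1 is further along than Si5-N6 at the transition state of the 2-methoxyphenyl member, and at the transition state of the 4-fluorophenyl member, Si5-N6 is less advanced than Si5-C1. The two members are about the same in the mean share of their change in bond order that the two forming and breaking bonds have made, the charge on C1 and the charge on N6, all at the transition state. Along the path, the transition state is central in both members.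

How evenly do the bonds change? The 2-methoxyphenyl member has a synchronicity of 0.48 at the transition state of the 2-methoxyphenyl member, and the 4-fluorophenyl member has a synchronicity of 0.53 at the transition state of the 4-fluorophenyl member. What of the atom that bears the changed group? The two members show 0.98 e on Si5 at the transition state of the 2-methoxyphenyl member and 0.96 e on Si5 at the transition state of the 4-fluorophenyl member.

For the end of the step, the reaction energy in electronic energy between the reactant and the product, each at its lowest located minimum at ωB97M-V/def2-TZVP//B3LYP-D3(BJ)/def2-SVP in the gas phase for the 2-methoxyphenyl member, 10.8 kcal/mol, and that for the 4-fluorophenyl member, 10.3 kcal/mol, are about the same. How far the gap between the barriers hangs on the method is for the reader to see: the barrier in electronic energy above the reactant at its lowest located minimum at B3LYP-D3(BJ)/def2-SVP in the gas phase for the 4-fluorophenyl member, 54.5 kcal/mol, is lower than that for the 2-methoxyphenyl member, 59.2 kcal/mol.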